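Notes to self, for later. Start at the reactant end of the path, with every bond of the tetrazole still in place. The reaction as drawn is `COC(=O)c1ccc(-[c:7]2[n:9][n:5][n:2](C)[n:6]2)o1>>COC(=O)c1ccc([C:7]#[N+:6][N-:2]C)o1.[N:9]#[N:5]`. As drawn, from left to right, this step is a loss of dinitrogen from a 2,5-disubstituted tetrazole to a nitrile imine.

Reactant: `COC(=O)c1ccc(-[c:7]2[n:9][n:5][n:2](C)[n:6]2)o1`. The tetrazole is a five-membered ring of one carbon and four nitrogens. Going round it, the atoms run C7, N9, N5, N2, N6 and back to C7. C7 is the one ring carbon, and its ring neighbours are N9 and N6. N2 lies between N5 and N6 and carries a methyl group. N9, N5 and N6 carry no group at all. Outside the ring, C7 is bonded to a furan carbon, one of the two carbons flanking the furan oxygen. The other carbon flanking that oxygen carries the methyl ester group, so the furan is substituted on both sides of its oxygen.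

Now the bonds. Two ring bonds break: C7-N9 and N2-N5. Look at what those two cuts do to the ring. N9 and N5 stay bonded to each other and leave as dinitrogen, `[N:9]#[N:5]`, with N5-N9 drawn as a triple bond. The other three ring atoms stay connected as an open chain, C7 to N6 to N2, and that chain is the core of the second product, `C[N-:2][N+:6]#[C:7]c1ccc(C(=O)OC)o1`. There, C7-N6 is drawn as a triple bond, N6 has a formal plus charge and N2 a formal minus charge, while the reactant as drawn has no formal charges. No two atoms that were apart in the tetrazole end up joined, so the drawn step has two breaking bonds and none forming.

What the reacting atoms bear stays the same from end to end. C7 keeps the furan ring, with the ester group beyond it, and N2 keeps its methyl group. Each breaking bond therefore has one end with a group on it and one bare end: C7 carries the furan and N9 nothing, N2 carries the methyl group and N5 nothing. The two bonds to track along the path are C7-N9 and N2-N5.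

Counted from the minimum at the reactant end of the path, the energies are electronic, at B3LYP-D3(BJ)/def2-SVP in the gas phase; how far a bond has come is measured by the share made of its change in Wiberg bond order from end to end of the path. 43.9 kcal/mol is the barrier, +22.0 kcal/mol the reaction energy. At the saddle point C7-N9 measures 1.81 Å (bond order 0.52) and N2-N5 measures 2.14 Å (bond order 0.34). At the saddle point the two breaking bonds have come 68% of their way on the mean; its class, 328 steps computed alike, has a median of 68%, with eight of ten from 67% to 71%: this step lies at that median. Up to a reaction energy of +20.2 kcal/mol, their median, these steps make up the less uphill half, with saddle points at a median of 68%; the other half at 68%: within a point of each other: in this class the two halves do not part; this step is of the more uphill half. Beside two other classes computed alike, from the most downhill on, each with its median reaction energy and the median of how far the bonds have come at its saddle points: 263 steps of the kind a 1,3-dipolar cycloaddition of an azomethine ylide to an alkene: -43.1 kcal/mol, 26%; 195 steps of the kind a rearrangement of an isocyanide to a nitrile: -19.3 kcal/mol, 61%; this step's own class, 328 steps: +20.2 kcal/mol, 68%. Within 3 points of the median of this step's class: there lie eight of ten or more of its steps, and so much a next step of the class has to allow for.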